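`CC(C)(C)[C:3]#[N+:10][CH-:7][CH:6]=[C:8](C)[CH3:4]`

A tert-butyl group sits on C3 and two methyl groups sit on C8, and one of these, C4, holds H4, in the reaction as drawn: `CC(C)(C)[C:3]#[N+:10][CH-:7][CH:6]=[C:8](C)[CH3:4]>>CC(C)(C)/[CH:3]=[N:10]/[CH:7]=[CH:6]\[C:8](C)=[CH2:4]`. As drawn, from left to right, this step is a [1,6] shift of hydrogen from a methyl group, cis to the dipole on the far carbon of the vinyl group, to the nitrile carbon of a C-vinyl nitrile ylide, giving a 2-azatriene.

What is the reactant? C3 carries a triple bond to N10, which bears the positive formal charge. N10 is joined to C7, which bears the negative formal charge and one hydrogen. C7 is bonded to C6, a carbon with one hydrogen of its own, and C6 carries a double bond to C8, which has no hydrogen.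

What is the product? It is drawn without formal charges, and C3 is doubly bonded to N10. C3 bears one hydrogen beside the tert-butyl group, and C4 has become a methylene end with two hydrogens.

Which bonds change between the two structures? H4-C4 breaks and H4-C3 forms. C4-C8 rises to a double bond, C6-C7 rises to a double bond, and C8-C6 drops to a single bond.

All barriers rest on electronic energies from B3LYP-D3(BJ)/def2-SVP; each barrier stands above the reactant at its lowest located minimum; a solvent model enters by single points alone, on the geometries optimised in the gas phase. This step's barrier is 13.0 kcal/mol in the gas phase and 13.6 kcal/mol in a conductor-like polarizable continuum model of toluene, and the shift is +0.6 kcal/mol. Looking at all 166 counted steps of this class, this change of medium moves the barrier by +0.6 kcal/mol in the median; +0.4 kcal/mol to +0.8 kcal/mol covers eight of ten steps; this step, itself counted, lies within that span. Turning to a further step of this class, add 0.6 kcal/mol to its barrier in the gas phase to estimate the one in the conductor-like model of toluene; that estimate has a margin of 0.2 kcal/mol (so far does the span reach from its median); such a margin leaves the continuum model's own error aside. Put to this step, the rule gives 13.0 kcal/mol plus 0.6 kcal/mol, or 13.6 kcal/mol: to the tenth the barrier computed in the conductor-like model of toluene; with nothing added the gap would be 0.6 kcal/mol.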